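`COC(=O)[C:3]1=[CH:7][C@H:1]2[C@H](C)[C@@H](CO)[C@@H:4]1[O:5][C:2]2=O`

Notes to self on this bridged lactone. C4 carries the ring oxygen O5. One neighbour of C4 is C3, the alkene carbon that bears the methyl ester group; the other neighbour is the ring carbon with the hydroxymethyl group. C1 carries the carbonyl carbon C2. One neighbour of C1 is C7, the alkene partner of C3; the other neighbour is the ring carbon with the methyl group. O5 and C2 are bonded to each other, so the lactone unit spans C4 and C1 as a bridge of two atoms. The carbocycle has six ring atoms, and the carbons with the methyl and hydroxymethyl groups are neighbours in it.

The step as drawn: `COC(=O)[C:3]1=[CH:7][C@H:1]2[C@H](C)[C@@H](CO)[C@@H:4]1[O:5][C:2]2=O>>COC(=O)[C:3]1=[CH:4][C@H](CO)[C@@H](C)[CH:1]=[CH:7]1.O=[C:2]=[O:5]`.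

The step drawn here, read from left to right, is a retro-Diels-Alder loss of carbon dioxide from the bicyclic adduct of a 2-pyrone and an alkene.

Reading the two sides against each other: two bonds break, C1-C2 and C4-O5. The atoms C2 and O5 leave as carbon dioxide, and O5-C2 rises to a double bond. In the carbocycle, C3-C4 rises to a double bond, C1-C7 rises to a double bond and C7-C3 drops to a single bond. The ester group stays on C3, and the carbons with the methyl and hydroxymethyl groups stay in the ring.

For the path, the level is B3LYP-D3(BJ)/def2-SVP in the gas phase and the energies are given in electronic energy, unless something else is named; a barrier is counted from the minimum at the reactant end of the path. The charges are IAO charges and the bond orders are of Wiberg's kind, in the IAO basis.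

The atoms to look at are C1, C2, C4 and O5. At 2% of the stretch of the path in which the bonds change the electronic energy at B3LYP-D3(BJ)/def2-SVP in the gas phase is 10.3 kcal/mol above the minimum at the reactant end of the path, with C1-C2 at 1.54 Å (bond order 0.91), C4-O5 at 1.61 Å (0.82).

Where does the transition state lie? The transition state lies at 52% of the stretch of the path in which the bonds change. How high is it? The climb to it is a 32.7 kcal/mol barrier in electronic energy above the minimum at the reactant end of the path at B3LYP-D3(BJ)/def2-SVP in the gas phase. Beside that, the calculation gives a 39.1 kcal/mol barrier in electronic energy above the minimum at the reactant end of the path at ωB97M-V/def2-TZVP//B3LYP-D3(BJ)/def2-SVP in the gas phase. How far have the bond changes come at that point? Judged by how far the bond changes have come at the transition state, 55% on average (under 40% early, over 60% late), the transition state is central; the per cent of the stretch says where it lies on the way, which is another measure.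

The path runs in one stage. Do C1-C2 and C4-O5 change together, or one after the other? Along the path C1-C2 lags behind C4-O5. Where does each of the two reach the midpoint of its change? C4-O5 reaches half of its change at 40% of the stretch of the path in which the bonds change, and C1-C2 reaches half of its change at 57% of that stretch.

On the product side of the saddle point, the atoms to look at are again C1, C2, C4 and O5. At 77% of the stretch of the path in which the bonds change the electronic energy at B3LYP-D3(BJ)/def2-SVP in the gas phase is 24.0 kcal/mol above the minimum at the reactant end of the path, with C1-C2 at 2.14 Å (bond order 0.21), C4-O5 at 2.32 Å (0.08). At 77% of that stretch the path is not yet at its end: the energy there lies 28.6 kcal/mol above the minimum at the product end of the path. The step has a reaction energy of -4.6 kcal/mol in electronic energy between the minima at the two ends of the path at B3LYP-D3(BJ)/def2-SVP in the gas phase.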